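Start with what stands on the reacting atoms in `O=C[C:5](/[CH:6]=[CH:4]/CCCC[CH:3]=[CH2:9])=[CH2:7]>>O=C[C:5]1=[CH:6][C@@H:4]2CCCC[C@H:3]2[CH2:9][CH2:7]1`. C5 carries the aldehyde group and is double-bonded to the methylene end C7. C6 links C5 to C4, through a double bond to C4. Four methylene groups tie C4 to C3, and C3 is double-bonded to the methylene end C9.

What must change? Two bonds form, C4-C3 and C7-C9. C6-C5 rises to a double bond, while C4-C6, C5-C7 and C3-C9 each drop to a single bond. The product holds two fused six-membered rings. At the saddle point the ring fusion is trans.

As drawn, from left to right, this step is an intramolecular Diels-Alder reaction.

What could be said of the height of the climb from the structures alone? The forecaster reasoned that the aldehyde group would help only a little, since the alkene C3-C9 carries no polarizing group. It argued that the tether would be the real advantage. It reasoned that the four methylene groups would hold the reacting ends near each other. A barrier for a plain alkene meeting an acceptor-substituted diene was expected, somewhat lowered by the tether. The forecaster reasoned that turning two pi bonds into two sigma bonds should be strongly downhill. It also expected the aldehyde to stay conjugated in the product, so that little conjugation would be lost.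

What has to be pinned down before any number means anything? The kind of energy and the zero, for a start. What follows is electronic energy at ωB97M-V/def2-TZVP on geometries from B3LYP-D3(BJ)/def2-SVP in the gas phase, with each barrier counted from the reactant at its lowest located minimum, wherever nothing else is named. The saddle point then stands at a 24.8 kcal/mol barrier at ωB97M-V/def2-TZVP//B3LYP-D3(BJ)/def2-SVP in the gas phase, in electronic energy, above the reactant at its lowest located minimum. The blind forecast of 27.0 kcal/mol for the barrier in electronic energy above the reactant at its lowest located minimum at ωB97M-V/def2-TZVP//B3LYP-D3(BJ)/def2-SVP in the gas phase came out 2.2 kcal/mol too high.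

But is that the barrier, or only one of its names? Next to ask about is zero-point energy, which brings a 26.0 kcal/mol barrier at ωB97M-V/def2-TZVP//B3LYP-D3(BJ)/def2-SVP in the gas phase, in electronic energy with zero-point energy, above the reactant at its lowest located minimum. Enthalpy comes next, with a 24.4 kcal/mol barrier at ωB97M-V/def2-TZVP//B3LYP-D3(BJ)/def2-SVP in the gas phase, in enthalpy, above the reactant at its lowest located minimum. And free energy? The calculation has a 29.5 kcal/mol barrier at ωB97M-V/def2-TZVP//B3LYP-D3(BJ)/def2-SVP in the gas phase, in free energy (harmonic, 1 atm), above the reactant at its lowest located minimum.

Can the soft vibrations be trusted to that treatment? The treatment of low modes after Grimme gives each vibration an entropy between that of a harmonic oscillator and that of a free rotor, closer to the rotor the softer the vibration, and it leaves zero-point energy and enthalpy harmonic. With it the saddle point stands at a 28.3 kcal/mol barrier at ωB97M-V/def2-TZVP//B3LYP-D3(BJ)/def2-SVP in the gas phase, in free energy (low modes after Grimme, 1 atm), above the reactant at its lowest located minimum.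

What of the standard state? The harmonic route gives a 29.5 kcal/mol barrier at ωB97M-V/def2-TZVP//B3LYP-D3(BJ)/def2-SVP in the gas phase, in free energy (harmonic, 1 M), above the reactant at its lowest located minimum. The route after Grimme gives a 28.3 kcal/mol barrier at ωB97M-V/def2-TZVP//B3LYP-D3(BJ)/def2-SVP in the gas phase, in free energy (low modes after Grimme, 1 M), above the reactant at its lowest located minimum.

Where does the step lead? The path shows a -41.2 kcal/mol reaction energy at B3LYP-D3(BJ)/def2-SVP in the gas phase, in electronic energy, between the minima at the two ends of the path. It also shows a -43.6 kcal/mol reaction energy at ωB97M-V/def2-TZVP//B3LYP-D3(BJ)/def2-SVP in the gas phase, in electronic energy, between the minima at the two ends of the path. The calculation further has a -48.5 kcal/mol reaction energy at ωB97M-V/def2-TZVP//B3LYP-D3(BJ)/def2-SVP in the gas phase, in electronic energy, between the reactant and the product, each at its lowest located minimum. The blind forecast of -40.0 kcal/mol for the reaction energy in electronic energy between the reactant and the product, each at its lowest located minimum at ωB97M-V/def2-TZVP//B3LYP-D3(BJ)/def2-SVP in the gas phase came out 8.5 kcal/mol too high.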